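`O=c1o[cH:6][cH:3][c:5](C(F)(F)F)[cH:1]1.CS[C:4]#[CH:7]>>CS[C:4]1=[CH:7][C@H:1]2C(=O)O[C@@H:6]1[CH:3]=[C:5]2C(F)(F)F`

`O=c1o[cH:6][cH:3][c:5](C(F)(F)F)[cH:1]1.[CH:7]#[CH:4]>>O=C1O[C@@H:6]2[CH:3]=[C:5](C(F)(F)F)[C@H:1]1[CH:7]=[CH:4]2`

Taken from left to right as drawn, the one reaction is a Diels-Alder reaction of a 2-pyrone with an alkyne and so is the other.

Same in both: the pyrone on the left-hand side, its ring made of C1, C5, C3, C6, a ring oxygen and a carbonyl carbon, with a trifluoromethyl group on C5. The other molecule on the left is an alkyne in each case, with C4 triple-bonded to C7 and a hydrogen on C7. So the left-hand side holds two molecules and the right-hand side one, a bridged bicyclic product. C1 and C6 are its bridgeheads, linked through the carbonyl carbon and ring oxygen, through C5 and C3, and through C7 and C4.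

Two bonds form: C1-C7 and C6-C4. No bond between two atoms of the left-hand side is gone outright. C7-C4 is triple on the left and double on the right. C1-C5 drops to a single bond. C3-C6 drops to a single bond. C5-C3 rises to a double bond.

The one changed group stands on C4: the methylthio member has a methylthio group there, attached through sulfur, and the hydrogen member has a hydrogen. On both sides of each reaction the group sits directly on C4, an atom whose bonds change.

Both reaction energies are defined alike: the difference between the separate, relaxed molecules of the two sides, with the left-hand side subtracted; structures are not part of the comparison: reactants and products are the gas-phase ones in both media; reaction energies are ranked with their signs, the more negative being the lower, and not ranked at 1.0 kcal/mol or less apart; what is compared throughout is the electronic reaction energy at B3LYP-D3(BJ)/def2-SVP.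

In the gas phase the reaction energy of the methylthio member is -42.3 kcal/mol and that of the hydrogen member -40.4 kcal/mol: the methylthio member is lower in reaction energy by 1.9 kcal/mol.

Taken in a conductor-like polarizable continuum model of acetonitrile, the reaction energy is -41.2 kcal/mol in the methylthio member's case and -38.9 kcal/mol in the hydrogen member's; the two differ by 2.3 kcal/mol, with the methylthio member the lower.

The hydrogen member's reaction energy less the methylthio member's equals the energy of an exchange on paper, in which the hydrogen member's reaction runs forwards and the methylthio member's backwards.

Putting the conductor-like model of acetonitrile in place of the gas phase shifts the methylthio member's reaction energy by +1.1 kcal/mol and the hydrogen member's by +1.5 kcal/mol; the difference between the two changes by 0.4 kcal/mol, from +1.9 kcal/mol to +2.3 kcal/mol.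

For 533 pairs from 315 reactions of the class, a pair's difference changes by a median of 0.5 kcal/mol, against 2.0 kcal/mol for a reaction energy alone, both as sizes; in eight pairs out of ten the change is 0.9 kcal/mol or less; a lower member can be named in the gas phase in 414 pairs: in the conductor-like model of acetonitrile the same member is lower in 383, the other in none, and the call is too close in 31; this pair was itself counted.

In the case of one more pair from this class, no correction is applied: the difference in the gas phase is taken over in the conductor-like model of acetonitrile, and eight times out of ten that misses by 0.9 kcal/mol or less; of the 414 ranked pairs the ranking survives in 383; one reaction energy alone shifts by 2.0 kcal/mol in the median, at least double the 0.5 kcal/mol of a difference; the counts compare one setting with the other and give no verdict on the continuum model.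

In this pair the difference changes by 0.4 kcal/mol, within the rule's 0.9 kcal/mol; and the methylthio member keeps the lower reaction energy from the gas phase to the conductor-like model of acetonitrile.

How often such an estimate holds was counted on some computed cases of the class; for further cases it may hold less often.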